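Question: for the cycloaddition `C[c:9]1o[c:5](C)[cH:1][cH:4]1.NC(=O)[CH:3]=[CH2:7]>>C[C@@:9]12O[C@@:5](C)([CH:1]=[CH:4]1)[C@@H:3](C(N)=O)[CH2:7]2`, how high is the barrier, how long are the two new bonds at the transition state, and where along the reaction does that transition state stand?

On seeing the structures, the forecaster thought of a five-membered ring that would give up part of its stabilisation on reacting. It reasoned that this loss should make the climb costly. The forecaster argued that the methyl groups on C5 and C9 would add to the cost, and it thought that they stand on the very carbons that have to bond. The amide group was thought to be a weak helper on the alkene side. The forecaster assumed that bringing two molecules into one would add a further share to the free energy. For the lengths, the forecaster reasoned that C3 carries the amide group and should bond with more difficulty than the methylene end C7. It concluded that C5-C3 would be the longer of the two contacts and C9-C7 the shorter. For the look of the transition state, the forecaster judged that both contacts would still stand well beyond a single bond, and it concluded that the transition state would be central.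

Now the structures as drawn. To name the molecules, partner A is `C[c:9]1[cH:4][cH:1][c:5](C)o1`, which bears C1, C4, C5 and C9, and partner B is `[CH2:7]=[CH:3]C(N)=O`, which bears C3 and C7. C9 and C5 are the two ring carbons next to the oxygen, and each bears a methyl group. C9-C7 forms and C5-C3 forms, so a new six-membered carbon ring closes with the oxygen as a bridge across it. Within the old ring, C4-C1 rises to a double bond, while C9-C4 and C5-C1 drop to single bonds. On the other molecule, C7-C3 drops to a single bond. The reacting atoms form a ring of six at the saddle point, in the endo arrangement with the amide carbonyl group s-cis to the reacting C7-C3 double bond.

The geometry comes next. At the methylene end, the optimised structure has a C9-C7 distance of 1.96 Å at the transition state. On that contact, the forecast of 2.12 Å for C9-C7 is 0.16 Å longer than the calculated value. At the carbon with the amide group, the same structure shows a C5-C3 distance of 2.32 Å. The forecast of 2.45 Å for C5-C3 is 0.13 Å longer than the calculated value and counts as a hit. For reference, the finished bicycle has a C9-C7 distance of 1.57 Å at the product end of the path and a C5-C3 distance of 1.59 Å.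

How much does it cost to reach this geometry? A word on conventions is needed here: the level is PBE0-D3(BJ)/def2-SVP//B3LYP-D3(BJ)/def2-SVP in the gas phase and the energies are given in free energy (harmonic, 1 M), unless something else is named; a barrier is counted from the separated molecules. Splitting the electronic climb into its parts, the 23.1 kcal/mol of electronic energy to distort partner A, the 13.2 kcal/mol of electronic energy to distort partner B and the electronic interaction energy of -23.4 kcal/mol between them add up to the barrier of 12.9 kcal/mol in electronic energy above the separated molecules at B3LYP-D3(BJ)/def2-SVP in the gas phase. In free energy the calculation finds a barrier of 22.8 kcal/mol in free energy (harmonic, 1 M) above the separated molecules at PBE0-D3(BJ)/def2-SVP//B3LYP-D3(BJ)/def2-SVP in the gas phase. As to the height, the blind forecast of 30.5 kcal/mol for the barrier in free energy (harmonic, 1 M) above the separated molecules at PBE0-D3(BJ)/def2-SVP//B3LYP-D3(BJ)/def2-SVP in the gas phase lies 7.7 kcal/mol over the calculated value. The whole reaction comes out with a reaction energy of -3.2 kcal/mol in free energy (harmonic, 1 M) between the separate, relaxed molecules of the two sides at PBE0-D3(BJ)/def2-SVP//B3LYP-D3(BJ)/def2-SVP in the gas phase.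

What remains is the place of the transition state between the two ends. For the analysis of the electrons, the charges are IAO charges and the bond orders are of Wiberg's kind, in the IAO basis, at B3LYP-D3(BJ)/def2-SVP. Between the two molecules, partner A has given up 0.20 e of charge at the transition state. For the bond at the methylene end, C9-C7 stands at 55% of its change in bond order at the transition state. For its counterpart, C5-C3 stands at 33% of its change in bond order. Over both of them, on average the two forming bonds stand at 44% of their change in bond order. Regarding the position along the reaction, the blind forecast that the transition state would be central holds: the transition state is central. For steps much like this one the more reliable ωB97M-V/def2-TZVP puts the reaction energy about 4 kcal/mol higher than PBE0-D3(BJ)/def2-SVP does, which would make it about +1 kcal/mol in free energy for this step. In free energy the step then lies too near zero to be called uphill or downhill. ωB97M-V/def2-TZVP also gives this step an electronic barrier of 16.5 kcal/mol.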